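What could the forecaster see? Only the drawn structures, the bonds that change, the level and the medium. No energy, no length, no bond order. I put myself in the same seat and start from the drawing.

The reactant is `[H]/[N:7]=[C:5](\[N:4]=[C:9](\C)[NH2:10])[C:3](N)=O`. I trace the chain. N10 carries H10. N10 is joined to C9, C9 to N4, N4 to C5, and C5 to the amide carbon C3. The products are `[H]/[N:10]=[C:9](\C)[N:4]=[C:5]=[NH:7]` and `N[CH:3]=O`. So H10 has to move. N10-H10 breaks. C3-H10 forms. C3-C5 breaks. I count the ring at the transition state: H10, N10, C9, N4, C5, C3, six atoms. N7 hangs on C5 outside that ring.

Now the forecast. The forecaster pictured one cyclic motion in which H10 would cross while the chain shifts its double bonds. The forecaster argued that C3 would have no place for a hydrogen until its link to C5 is giving way. It reasoned that cutting a carbon-carbon bond in a neutral closed-shell molecule should be costly. It thought that the amide and amidine groups would give no special help, since the hydrogen would go from nitrogen to carbon. On the hydrogen itself, the forecaster expected it roughly midway but somewhat nearer to N10, since it judged the bond to nitrogen strong and C3 only becoming ready. The forecaster concluded that the transition state should be central.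

I turn to the calculation, geometry before energy. I look at the bond that H10 is making. The optimised saddle point has C3-H10 measuring 1.39 Å at the transition state, against C3-H10 measuring 1.12 Å at the product end of the path. On that distance, the blind forecast of 1.45 Å for C3-H10 at the transition state came out 0.06 Å too long, which counts as a hit. Next the bond that H10 is giving up. It starts as N10-H10 measuring 1.03 Å at the reactant end of the path, and at the saddle point I find N10-H10 measuring 1.30 Å at the transition state. The forecast of 1.30 Å for N10-H10 came out exactly right, which counts as a hit. The carbon-carbon bond goes from C3-C5 measuring 1.54 Å at the reactant end of the path to C3-C5 measuring 2.26 Å at the transition state.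

How far along is each bond? I need a convention for that: by bond order is meant the Wiberg bond order in the IAO basis, by charge the IAO charge, at B3LYP-D3(BJ)/def2-SVP. Then C3-H10 has covered 47% of the way to its product bond order at the transition state, and N10-H10 has covered 45% of the way to its product bond order. For the third bond, C3-C5 has covered 75% of the way to its product bond order. I note that on average the three forming and breaking bonds stand at 56% of their change in bond order. Where the saddle point sits on the path is the next question: the blind forecast that the transition state would be central holds: the saddle point is central.

What remains is the height. Another convention is needed: barriers are counted from the minimum at the reactant end of the path; unless something else is named they are given in electronic energy, in the gas phase, at ωB97M-V/def2-TZVP//B3LYP-D3(BJ)/def2-SVP. The products come out with a 21.8 kcal/mol reaction energy in electronic energy between the minima at the two ends of the path at ωB97M-V/def2-TZVP//B3LYP-D3(BJ)/def2-SVP in the gas phase. The climb to the saddle point is a barrier in electronic energy above the minimum at the reactant end of the path at ωB97M-V/def2-TZVP//B3LYP-D3(BJ)/def2-SVP in the gas phase that comes to 73.4 kcal/mol. Set against this number, the blind forecast of 49.0 kcal/mol for the barrier in electronic energy above the minimum at the reactant end of the path at ωB97M-V/def2-TZVP//B3LYP-D3(BJ)/def2-SVP in the gas phase came out 24.4 kcal/mol too low.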